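`C/[N:7]=[N+:3](\C)[N-:4]c1cccc(F)c1.Br[C:2]#[CH:6]`

The three nitrogens of the chain N7, N3, N4 each carry one substituent: a methyl group on N7, a second methyl group on N3 and a meta-fluorophenyl ring on N4. Formally, N3 bears the positive charge and N4 the negative one. The alkyne partner has bromine on C2 and hydrogen on C6. The reaction as drawn is `C/[N:7]=[N+:3](\C)[N-:4]c1cccc(F)c1.Br[C:2]#[CH:6]>>C[N:7]1[N:3](C)[N:4](c2cccc(F)c2)[C:2](Br)=[CH:6]1`.

As drawn, from left to right, this step is a 1,3-dipolar cycloaddition of an azimine to an alkyne.

Two bonds form, N7-C6 and N4-C2. N7-N3 drops from double to single, and C6-C2, drawn triple in the alkyne, is drawn double in the product, a five-membered ring with three nitrogens in a row.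

From these structures the forecaster reasoned that N4 was the most nucleophilic end of the chain. The forecaster reasoned that a stabilized dipole with its charge separation already present should face a barrier below those of unactivated alkynes with less nucleophilic dipoles. The forecaster expected an exothermic step, since one alkyne pi bond and the delocalized dipole pi system would give way to two new single bonds to nitrogen. It reasoned that the gain would be partly offset by the lost delocalization and by the weak nitrogen-nitrogen bonds of the ring.

For the numbers, unless something else is named, an energy here is an electronic energy at ωB97M-V/def2-TZVP on geometries from B3LYP-D3(BJ)/def2-SVP in the gas phase, and a barrier is counted from the separated molecules. The calculation gives a barrier in electronic energy above the separated molecules at ωB97M-V/def2-TZVP//B3LYP-D3(BJ)/def2-SVP in the gas phase that comes to 15.2 kcal/mol. The blind forecast of 16.0 kcal/mol for the barrier in electronic energy above the separated molecules at ωB97M-V/def2-TZVP//B3LYP-D3(BJ)/def2-SVP in the gas phase lies 0.8 kcal/mol over the calculated value and counts as a hit.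

The same saddle point can be quoted in other kinds of energy. The first step along that ladder brings a barrier in electronic energy with zero-point energy above the separated molecules at ωB97M-V/def2-TZVP//B3LYP-D3(BJ)/def2-SVP in the gas phase that comes to 15.9 kcal/mol. Next stands a barrier in enthalpy above the separated molecules at ωB97M-V/def2-TZVP//B3LYP-D3(BJ)/def2-SVP in the gas phase that comes to 15.3 kcal/mol. The harmonic treatment then yields a barrier in free energy (harmonic, 1 atm) above the separated molecules at ωB97M-V/def2-TZVP//B3LYP-D3(BJ)/def2-SVP in the gas phase that comes to 27.4 kcal/mol. On the other standard state, the same treatment yields a barrier in free energy (harmonic, 1 M) above the separated molecules at ωB97M-V/def2-TZVP//B3LYP-D3(BJ)/def2-SVP in the gas phase that comes to 25.5 kcal/mol.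

The treatment of low modes after Grimme gives each vibration an entropy between that of a harmonic oscillator and that of a free rotor, closer to the rotor the softer the vibration, while zero-point energy and enthalpy stay harmonic. With it the calculation arrives at a barrier in free energy (low modes after Grimme, 1 atm) above the separated molecules at ωB97M-V/def2-TZVP//B3LYP-D3(BJ)/def2-SVP in the gas phase that comes to 28.0 kcal/mol. The molar standard state then gives a barrier in free energy (low modes after Grimme, 1 M) above the separated molecules at ωB97M-V/def2-TZVP//B3LYP-D3(BJ)/def2-SVP in the gas phase that comes to 26.1 kcal/mol.

Turning to the method, the barrier in electronic energy above the separated molecules in the gas phase, always with the saddle point and the minima on both sides as optimised at B3LYP-D3(BJ)/def2-SVP, comes to 11.0 kcal/mol at B3LYP-D3(BJ)/def2-SVP, 19.2 kcal/mol at B3LYP/6-31G(d), 10.2 kcal/mol at PBE0-D3(BJ)/def2-SVP and 15.2 kcal/mol at ωB97M-V/def2-TZVP. Taken one at a time, going from B3LYP-D3(BJ)/def2-SVP to B3LYP/6-31G(d)//B3LYP-D3(BJ)/def2-SVP, in electronic energy in the gas phase, raises the barrier, counted from the separated molecules, by 8.2 kcal/mol. In the second comparison, going from B3LYP-D3(BJ)/def2-SVP to PBE0-D3(BJ)/def2-SVP//B3LYP-D3(BJ)/def2-SVP, in electronic energy in the gas phase, moves the barrier, counted from the separated molecules, by 0.8 kcal/mol, which counts as about the same.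

The step leads to the ring. The path ends at a reaction energy of -49.0 kcal/mol in electronic energy between the minima at the two ends of the path at ωB97M-V/def2-TZVP//B3LYP-D3(BJ)/def2-SVP in the gas phase. The geometry's own method gives a reaction energy of -46.5 kcal/mol in electronic energy between the minima at the two ends of the path at B3LYP-D3(BJ)/def2-SVP in the gas phase. The calculation also has a reaction energy of -60.4 kcal/mol in electronic energy between the separate, relaxed molecules of the two sides at ωB97M-V/def2-TZVP//B3LYP-D3(BJ)/def2-SVP in the gas phase. The blind forecast of -40.0 kcal/mol for the reaction energy in electronic energy between the separate, relaxed molecules of the two sides at ωB97M-V/def2-TZVP//B3LYP-D3(BJ)/def2-SVP in the gas phase lies 20.4 kcal/mol over the calculated value.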